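How does this ring give up its nitrogen, and how high is the barrier on the way?

Let us take it slowly and start from the drawing, `C[Si](C)(C)C[C@H:3]1[CH:7]=[CH:8][CH2:4][N:6]=[N:9]1`. C3 carries one hydrogen and a trimethylsilylmethyl group, and the silicon of that group stands one carbon away from C3. C4 is a plain methylene with two hydrogens. N9 is bonded to C3, N6 is bonded to C4, and the two nitrogens share a double bond. C7 stands next to C3, C8 stands next to C4, and those two carbons share the carbon-carbon double bond. The ring of `C[Si](C)(C)C[C@H]1C=CCN=N1` has six atoms.

Now look at what comes out, `[CH2:4]=[CH:8]/[CH:7]=[CH:3]/C[Si](C)(C)C` and `[N:6]#[N:9]`. Read along the carbon chain: C3, C7, C8 and C4 form a row of four carbons with a double bond at each end, and the trimethylsilylmethyl group stays on C3. The two nitrogens leave as a molecule of their own. From that comparison you can list the changes. C3-N9 and C4-N6 break. C3-C7 and C8-C4 rise to double bonds, C7-C8 drops to a single bond, and N6-N9 gains triple-bond character.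

As drawn, from left to right, this step is a retro-Diels-Alder loss of dinitrogen from a 3,6-dihydropyridazine to a diene.

Before any number comes in, let me tell you how a forecaster reasoned from these same structures. The forecaster reasoned that the departure of so stable a fragment would make the step strongly downhill. It concluded that the transition state would be early and close to the reactant in structure. The forecaster judged that one continuous motion could break the second carbon-nitrogen bond, so no intermediate should appear. It expected a path in one stage through a single transition state. The forecaster argued that an alkyl-bearing C3 would carry partial positive and radical character better than the methylene C4. It thought the silicon would help C3 as well, and that C3-N9 would therefore change before C4-N6. The forecaster assumed that a reactant-like transition state and the substituent on C3 would keep the barrier easy to cross.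

With those expectations in mind, let us turn to the calculation and walk from the reactant end toward the product end. Two conventions come along for the walk. Unless something else is named, an energy here is an electronic energy at B3LYP-D3(BJ)/def2-SVP in the gas phase, and a barrier is counted from the minimum at the reactant end of the path. The charges are IAO charges and the bond orders are of Wiberg's kind, in the IAO basis.

How high is the climb? The calculation gives a barrier of 6.8 kcal/mol in electronic energy above the minimum at the reactant end of the path at B3LYP-D3(BJ)/def2-SVP in the gas phase. Beside it stands a barrier of 10.2 kcal/mol in electronic energy above the minimum at the reactant end of the path at ωB97M-V/def2-TZVP//B3LYP-D3(BJ)/def2-SVP in the gas phase. The blind forecast of 24.0 kcal/mol for the barrier in electronic energy above the minimum at the reactant end of the path at B3LYP-D3(BJ)/def2-SVP in the gas phase was 17.2 kcal/mol too high.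

Where on the path does the summit stand? The transition state comes at 25% of the stretch of the path in which the bonds change. The blind forecast that the transition state would be early holds: judged by how far the bond changes have come, the transition state is early.

Next, the shape of the path. The forecast that the path would run in one stage holds: the path has a single stage.

Now to the two bonds that break: how do their changes line up? At the transition state, C3-N9 and C4-N6 are about equally far along. C3-N9 reaches half of its change at 32% of the stretch of the path in which the bonds change, and C4-N6 reaches half of its change at 35% of that stretch. The blind forecast that C3-N9 would change before C4-N6 along the path does not hold: along the path C3-N9 and C4-N6 change together.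

Past the summit, keep your eye on those same two carbon-nitrogen bonds and on the energy beside them. At 51% of the stretch of the path in which the bonds change the electronic energy at B3LYP-D3(BJ)/def2-SVP in the gas phase is 3.1 kcal/mol below the minimum at the reactant end of the path, with C3-N9 at 2.09 Å (bond order 0.24), C4-N6 at 2.07 Å (0.26). Stay with the two bonds a stretch further along, and compare their lengths and bond orders with the ones you have just read. At 98% of that stretch the energy is -24.3 kcal/mol, with C3-N9 at 2.46 Å (bond order 0.06), C4-N6 at 2.58 Å (0.05).

The point at 98% of that stretch is not the path's end: its energy stands 9.4 kcal/mol above the minimum at the product end of the path. The step has a reaction energy of -33.7 kcal/mol in electronic energy between the minima at the two ends of the path at B3LYP-D3(BJ)/def2-SVP in the gas phase.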